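I start with what is drawn. The diene is `CO[C:6]([CH:7]=[CH2:2])=[CH2:4]`. C6 carries a methoxy group. C2 and C4 are its two methylene ends, and C7 bears only hydrogen. The other molecule is `CO/[CH:9]=[CH:5]/[N+](=O)[O-]`. Its double bond is C5-C9. C5 holds the nitro group, C9 holds a methoxy group, and the two groups are trans across that bond.

Now I join them. The product is `CO[C:6]1=[CH:7][CH2:2][C@@H:5]([N+](=O)[O-])[C@H:9](OC)[CH2:4]1`, a ring of six carbon atoms. C2-C5 forms. C4-C9 forms. That puts the nitro carbon next to the methylene end C2, and the methoxy carbon C9 next to C4. Inside the diene, C2-C7 drops to a single bond, and C6-C4 drops to a single bond. C7-C6 rises to a double bond. C5-C9 drops to a single bond. At the saddle point the reacting atoms form a ring of six atoms, and the approach is exo.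

I fix the convention once: the level is B3LYP-D3(BJ)/def2-SVP in the gas phase and the energies are given in electronic energy, unless something else is named; a barrier is counted from the separated molecules. All structures, saddle point and minima alike, come from that level. Every other level is a single point on those geometries.

What is open? How high is the barrier at the geometry's own level? What does each other level make of the same structures? By how much does each differ from the first?

I take the geometry's own level to begin. The calculation finds a 13.5 kcal/mol barrier in electronic energy above the separated molecules at B3LYP-D3(BJ)/def2-SVP in the gas phase. Next, the same basis set. I get a 23.8 kcal/mol barrier in electronic energy above the separated molecules at B3LYP/def2-SVP//B3LYP-D3(BJ)/def2-SVP in the gas phase. Then the other small basis set, which yields a 12.4 kcal/mol barrier in electronic energy above the separated molecules at B3LYP-D3(BJ)/6-31G(d)//B3LYP-D3(BJ)/def2-SVP in the gas phase. On to the next name, where I write down a 17.1 kcal/mol barrier in electronic energy above the separated molecules at M06-2X/6-311+G(d,p)//B3LYP-D3(BJ)/def2-SVP in the gas phase. Two levels remain. One returns a 16.7 kcal/mol barrier in electronic energy above the separated molecules at ωB97X-D/def2-SVP//B3LYP-D3(BJ)/def2-SVP in the gas phase. Its partner comes out with an 18.4 kcal/mol barrier in electronic energy above the separated molecules at ωB97X-D/6-311+G(d,p)//B3LYP-D3(BJ)/def2-SVP in the gas phase.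

Now the energy of the whole step, in the same order. Computed at the geometry's own level, there is a reaction energy of -43.5 kcal/mol in electronic energy between the separate, relaxed molecules of the two sides at B3LYP-D3(BJ)/def2-SVP in the gas phase. After it stands a reaction energy of -35.9 kcal/mol in electronic energy between the separate, relaxed molecules of the two sides at B3LYP/def2-SVP//B3LYP-D3(BJ)/def2-SVP in the gas phase. Then I note a reaction energy of -43.6 kcal/mol in electronic energy between the separate, relaxed molecules of the two sides at B3LYP-D3(BJ)/6-31G(d)//B3LYP-D3(BJ)/def2-SVP in the gas phase. Next is a reaction energy of -46.4 kcal/mol in electronic energy between the separate, relaxed molecules of the two sides at M06-2X/6-311+G(d,p)//B3LYP-D3(BJ)/def2-SVP in the gas phase. The remaining pair has a reaction energy of -51.2 kcal/mol in electronic energy between the separate, relaxed molecules of the two sides at ωB97X-D/def2-SVP//B3LYP-D3(BJ)/def2-SVP in the gas phase and a reaction energy of -46.9 kcal/mol in electronic energy between the separate, relaxed molecules of the two sides at ωB97X-D/6-311+G(d,p)//B3LYP-D3(BJ)/def2-SVP in the gas phase.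

Now the shifts of the barrier, same order again. Set against B3LYP-D3(BJ)/def2-SVP, B3LYP/def2-SVP//B3LYP-D3(BJ)/def2-SVP raises the barrier, counted from the separated molecules, by 10.3 kcal/mol, both in electronic energy in the gas phase. Set against B3LYP-D3(BJ)/def2-SVP, B3LYP-D3(BJ)/6-31G(d)//B3LYP-D3(BJ)/def2-SVP lowers the barrier, counted from the separated molecules, by 1.1 kcal/mol, both in electronic energy in the gas phase. Set against B3LYP-D3(BJ)/def2-SVP, M06-2X/6-311+G(d,p)//B3LYP-D3(BJ)/def2-SVP raises the barrier, counted from the separated molecules, by 3.6 kcal/mol, both in electronic energy in the gas phase. Set against B3LYP-D3(BJ)/def2-SVP, ωB97X-D/def2-SVP//B3LYP-D3(BJ)/def2-SVP raises the barrier, counted from the separated molecules, by 3.2 kcal/mol, both in electronic energy in the gas phase. Set against B3LYP-D3(BJ)/def2-SVP, ωB97X-D/6-311+G(d,p)//B3LYP-D3(BJ)/def2-SVP raises the barrier, counted from the separated molecules, by 4.9 kcal/mol, both in electronic energy in the gas phase.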